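In `CC[C:4](=O)[O:2]/[C:6](C)=[N:8]/C(OC)OC>>CC[C:4](=O)[N:8](C(OC)OC)[C:6](C)=[O:2]`, C4 bears an ethyl group and a carbonyl oxygen, O2 links C4 to C6, C6 bears a methyl group, and N8, double-bonded to C6, bears the dimethoxymethyl group. As drawn, from left to right, this step is a Mumm rearrangement. Across the arrow, N8-C4 forms and O2-C4 breaks, while C6-O2 rises to a double bond and C6-N8 drops to a single bond. The product carries three groups on N8: propanoyl, acetyl and dimethoxymethyl.

From the structures alone, the forecaster pictured one concerted pass through a cyclic arrangement of C4, O2, C6 and N8. It expected the reactant to help, with N8 already placed close to C4. A transition state of that shape should still carry a real energetic cost. The forecaster thought the dimethoxymethyl group would slightly blunt the attack of the nitrogen. It expected the methyl and ethyl groups to give mild help to the partial positive charge on the two carbons. For the overall energy, the forecaster reasoned that the new carbon-oxygen double bond would be worth more than the lost carbon-nitrogen double bond. It expected the two carbonyls of the product to add amide-type stabilisation. It also expected the reactant to relax along the way. The forecaster concluded that the step would run downhill.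

What follows is electronic energy at ωB97M-V/def2-TZVP on geometries from B3LYP-D3(BJ)/def2-SVP in the gas phase, with each barrier counted from the reactant at its lowest located minimum, wherever nothing else is named. For this rearrangement, the calculation finds a barrier that comes to 16.6 kcal/mol above the reactant at its lowest located minimum, in electronic energy at ωB97M-V/def2-TZVP//B3LYP-D3(BJ)/def2-SVP in the gas phase. The blind forecast of 30.0 kcal/mol for the barrier in electronic energy above the reactant at its lowest located minimum at ωB97M-V/def2-TZVP//B3LYP-D3(BJ)/def2-SVP in the gas phase came out 13.4 kcal/mol too high.

Zero-point energy comes next, and with it the step shows a barrier that comes to 16.1 kcal/mol above the reactant at its lowest located minimum, in electronic energy with zero-point energy at ωB97M-V/def2-TZVP//B3LYP-D3(BJ)/def2-SVP in the gas phase. The enthalpy of activation is the heat content of the saddle point minus that of the reactant, with zero-point and thermal energy counted in. Here the saddle point has a barrier that comes to 15.7 kcal/mol above the reactant at its lowest located minimum, in enthalpy at ωB97M-V/def2-TZVP//B3LYP-D3(BJ)/def2-SVP in the gas phase. Passing to harmonic vibrations and entropy brings a barrier that comes to 17.6 kcal/mol above the reactant at its lowest located minimum, in free energy (harmonic, 1 atm) at ωB97M-V/def2-TZVP//B3LYP-D3(BJ)/def2-SVP in the gas phase. The treatment of the low modes after Grimme yields a barrier that comes to 16.8 kcal/mol above the reactant at its lowest located minimum, in free energy (low modes after Grimme, 1 atm) at ωB97M-V/def2-TZVP//B3LYP-D3(BJ)/def2-SVP in the gas phase. Its counterpart at the other standard state is a barrier that comes to 16.8 kcal/mol above the reactant at its lowest located minimum, in free energy (low modes after Grimme, 1 M) at ωB97M-V/def2-TZVP//B3LYP-D3(BJ)/def2-SVP in the gas phase.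

Other methods on the same structures are the next question. Keeping the structures of the saddle point and of the minima on both sides as B3LYP-D3(BJ)/def2-SVP gave them, the barrier in electronic energy above the reactant at its lowest located minimum in the gas phase is 14.3 kcal/mol at B3LYP-D3(BJ)/def2-SVP, 16.2 kcal/mol at B3LYP/6-31G(d), 18.9 kcal/mol at M06-2X/6-311+G(d,p), 16.1 kcal/mol at ωB97X-D/def2-TZVP and 16.6 kcal/mol at ωB97M-V/def2-TZVP. Each can then be set against the method that supplied the geometries. With B3LYP-D3(BJ)/def2-SVP as the reference, B3LYP/6-31G(d)//B3LYP-D3(BJ)/def2-SVP gives a barrier, counted from the reactant at its lowest located minimum, that is 1.9 kcal/mol higher, in electronic energy in the gas phase. Likewise, with B3LYP-D3(BJ)/def2-SVP as the reference, M06-2X/6-311+G(d,p)//B3LYP-D3(BJ)/def2-SVP gives a barrier, counted from the reactant at its lowest located minimum, that is 4.6 kcal/mol higher, in electronic energy in the gas phase. In the same way, with B3LYP-D3(BJ)/def2-SVP as the reference, ωB97X-D/def2-TZVP//B3LYP-D3(BJ)/def2-SVP gives a barrier, counted from the reactant at its lowest located minimum, that is 1.8 kcal/mol higher, in electronic energy in the gas phase.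

The step leads on to the imide product. The path closes with a reaction energy that comes to -10.7 kcal/mol between the minima at the two ends of the path, in electronic energy at ωB97M-V/def2-TZVP//B3LYP-D3(BJ)/def2-SVP in the gas phase. The same path also shows a reaction energy that comes to -13.3 kcal/mol between the minima at the two ends of the path, in electronic energy at B3LYP-D3(BJ)/def2-SVP in the gas phase. The overall step carries a reaction energy that comes to -14.4 kcal/mol between the reactant and the product, each at its lowest located minimum, in electronic energy at ωB97M-V/def2-TZVP//B3LYP-D3(BJ)/def2-SVP in the gas phase. The blind forecast of -17.0 kcal/mol for the reaction energy in electronic energy between the reactant and the product, each at its lowest located minimum at ωB97M-V/def2-TZVP//B3LYP-D3(BJ)/def2-SVP in the gas phase came out 2.6 kcal/mol too low.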